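You ask: how close can a forecast from structures alone come to the barrier and the transition state of this step?

Start with what the forecaster had in hand: the structures, the bonds that change, the level and the medium, and no number of the calculation at all. Here is the step as it saw it: `CS[C:2](=[S:5])[O:3][C@H:7](C(F)(F)F)[CH2:9]C(C)=O>>CS[C:2]([SH:5])=[O:3].CC(=O)/[CH:9]=[CH:7]/C(F)(F)F`. As drawn, from left to right, this step is a Chugaev elimination.

Let us read that drawing slowly. On the left, C2 carries the methylthio group, a double bond to S5 and a single bond to O3. O3 is bonded to C7, which bears the trifluoromethyl group and is joined to C9. C9 bears the acetyl group and H9. On the right there are two molecules. H9-S5 forms, and H9-C9 and C7-O3 break. C2-S5 drops to a single bond, while O3-C2 and C9-C7 each rise to a double bond.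

Now the forecaster's thinking. The forecaster reasoned that the acetyl group on C9 would make H9 acidic. It reasoned that the same group would stabilise negative charge at C9 as the hydrogen left. The forecaster expected the trifluoromethyl group on C7 to disfavour positive charge there, so the C7-O3 bond should resist stretching. The forecaster argued that conjugation of the new double bond with the acetyl group should ease the climb. The forecaster judged that a compressed ring with a hydrogen in flight toward a large, soft sulfur would be intrinsically demanding. The forecaster concluded that the saddle point would be central along the path. The forecaster guessed one figure for the barrier and one length each for C7-O3 and H9-S5.

Now the calculation, one item at a time, and keep in mind that each number is what this model gives. Take the geometry before any energy. At the saddle point the reacting atoms form a ring of six atoms, and the shape is s-cis: the non-reacting carbonyl group on C9 has its oxygen on the same side of its bond to C9 as the forming double bond C9-C7.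

Begin at C7. The optimised reactant has C7-O3 at 1.43 Å at the reactant end of the path, and the saddle point has C7-O3 at 1.93 Å at the transition state. On that distance, the forecast of 1.95 Å for C7-O3 came out 0.02 Å too long, which counts as a hit.

The hydrogen has two distances to watch, one to the atom it leaves and one to the atom it reaches. On the carbon side, the reactant has H9-C9 at 1.10 Å at the reactant end of the path, and the saddle point has H9-C9 at 1.34 Å at the transition state. On the sulfur side, the product end shows H9-S5 at 1.35 Å at the product end of the path, and the saddle point shows H9-S5 at 1.66 Å at the transition state. The forecast of 1.55 Å for H9-S5 came out 0.11 Å too short.

Distances tell you where the atoms are, so next we need a measure of the bonding itself. For that, the bond orders are of Wiberg's kind, in the IAO basis and the charges are IAO charges, at B3LYP-D3(BJ)/def2-SVP. The saddle point has H9-S5 with a bond order of 0.45 at the transition state, H9-C9 with a bond order of 0.45 and C7-O3 with a bond order of 0.40. Around the ring it also has C9-C7 with a bond order of 1.30, O3-C2 with a bond order of 1.46 and C2-S5 with a bond order of 1.29.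

Look at the two heteroatoms of the ring as well. At O3 the reactant has a charge of -0.31 e on O3 at the reactant end of the path, and the saddle point has a charge of -0.39 e on O3 at the transition state. At S5 the same two places give a charge of -0.17 e on S5 at the reactant end of the path and a charge of -0.11 e on S5 at the transition state.

How far has each bond come? For the hydrogen, H9-S5 stands at 47% of its change in bond order, and H9-C9 stands at 51% of its change in bond order. H9-C9 and H9-S5 are about equally far along at the transition state. At the carbon-oxygen bond, C7-O3 stands at 56% of its change in bond order at the transition state. The three forming and breaking bonds have made 51% of their change in bond order on average, and the step has a synchronicity of 0.95 at the transition state. Along the path the bonds change in one stage. The blind forecast that the transition state would be central holds: the saddle point is central.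

What remains is the energy. Here the level is ωB97M-V/def2-TZVP//B3LYP-D3(BJ)/def2-SVP in the gas phase, energies are told in electronic energy and a barrier is measured from the minimum at the reactant end of the path, save where something else is named. The step as drawn comes with a reaction energy that comes to 5.7 kcal/mol between the minima at the two ends of the path, in electronic energy at ωB97M-V/def2-TZVP//B3LYP-D3(BJ)/def2-SVP in the gas phase. For the climb to the saddle point, the calculation arrives at a barrier of 41.6 kcal/mol above the minimum at the reactant end of the path, in electronic energy at ωB97M-V/def2-TZVP//B3LYP-D3(BJ)/def2-SVP in the gas phase. The blind forecast of 33.0 kcal/mol for the barrier in electronic energy above the minimum at the reactant end of the path at ωB97M-V/def2-TZVP//B3LYP-D3(BJ)/def2-SVP in the gas phase came out 8.6 kcal/mol too low.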